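The bonds to be made and broken are read from `CC(=O)[CH:3]=[N+:6]=[N-:2].COC[N:7]=[CH2:9]>>COC[N:7]1[N:2]=[N:6][C@@H:3](C(C)=O)[CH2:9]1`: C3-C9 and N2-N7 form, and no bond is drawn as breaking outright. The step drawn here, read from left to right, is a 1,3-dipolar cycloaddition of a diazo compound to an imine. The diazo compound is `CC(=O)[CH:3]=[N+:6]=[N-:2]`. Its chain runs from the terminal nitrogen N2, with a formal negative charge, through N6, with a formal positive charge, to C3. C3 carries one hydrogen and an acetyl group. The imine is `COC[N:7]=[CH2:9]`. Its C9 is a methylene end, double-bonded to N7, and N7 carries a methoxymethyl group. C3-N6 drops to a single bond, and C9-N7 drops to a single bond. The new ring of `COC[N:7]1[CH2:9][C@H:3](C(C)=O)[N:6]=[N:2]1` runs N7, N2, N6, C3, C9, with no formal charge left on N2 or N6. C3 is now a stereocentre holding hydrogen, the acetyl group, N6 and C9; N7 holds the methoxymethyl group, N2 and C9. Both barriers count from the separated molecules, at B3LYP-D3(BJ)/def2-SVP in the gas phase, with geometries and harmonic frequencies of that level; in this class two molecules meet at the saddle point. No vibration is ever at rest; what all of them keep at absolute zero is the zero-point energy, and its change enters the barrier. A correction of +1.4 kcal/mol leads from this step's barrier of 16.0 kcal/mol in electronic energy to 17.4 kcal/mol with zero-point energy. In the 68 steps counted for this class the median correction is +1.7 kcal/mol, four in five from +1.3 kcal/mol to +2.1 kcal/mol; this step's correction lies inside that range. Add 1.7 kcal/mol to a further step's electronic barrier to estimate its barrier with zero-point energy; of the class's counted steps at least four in five lay within the margin, 0.4 kcal/mol. On this step the rule predicts 17.7 kcal/mol, the calculation finds 17.4 kcal/mol, 0.3 kcal/mol away, inside the margin.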